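`[H]/N=[C:4](/C)[O:1]C[C:9](C)=[CH2:3]`

A: Take the reactant, `[H]/N=[C:4](/C)[O:1][CH2:8][C:9](=C)C`. C4 carries a methyl group, O1 and a doubly bonded nitrogen bearing one hydrogen. O1 is bonded on its other side to the methylene C8, and C8 to C9. C9 bears a methyl group and is doubly bonded to the terminal methylene C3.

B: What can happen to it?

A: Channel 2 is drawn as `[H]/N=[C:4](/C)[O:1][CH2:8][C:9](=C)C>>[O:1]=[CH2:8].[H]/N=[C:4](\C)[C:9](=C)C`. C4-C9 forms, C8-C9 and C4-O1 break, and C8-O1 rises to a double bond. The product side holds two molecules, one of them made of C8 and O1 with their hydrogens.

B: And the other channel?

A: Channel 1 is drawn as `[H]/N=[C:4](/C)[O:1]C[C:9](C)=[CH2:3]>>[H]/N=[C:4](/C)[CH2:3][C:9]1(C)C[O:1]1`. C4-C3 forms, C9-O1 forms, C4-O1 breaks and C9-C3 drops to a single bond. The product is one molecule, with a three-membered ring that holds C9 and O1.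

B: Do the two channels break a common bond?

A: Yes, C4-O1 breaks on each.

B: What would one expect from the structures alone?

A: The forecaster reasoned that on channel 1 the nitrogen lone pair could push toward C4 as O1 departs. It reasoned that the alkene would be attacked at its terminal carbon C3 and that C9 would be a natural landing place for O1. The forecaster judged that channel 2 would pack its bonds into a tight arrangement with poor orbital overlap. It thought that the methyl-bearing C9 would be an awkward carbon to bond to C4. The forecaster expected that channel 1 would have the lower barrier, and it guessed a size for the gap. The level is B3LYP-D3/TZVP in the gas phase and the energies are given in electronic energy, unless something else is named; a barrier is counted from the reactant as the data set optimised it on its own. The energies are the RGD1 data set's own, at B3LYP-D3/TZVP; the set assigned each saddle point to its reaction with a trained classifier and reports no path followed from any of them at a DFT level; bond orders and charges are ours, at B3LYP-D3(BJ)/def2-SVP on the data set's geometries. The blind forecast that channel 1 would have the lower barrier holds: the barrier in electronic energy at B3LYP-D3/TZVP in the gas phase (above the reactant as the data set optimised it on its own) on channel 1, 73.4 kcal/mol, is lower than that on channel 2, 94.2 kcal/mol. The blind forecast of 12.0 kcal/mol for the gap by which channel 1 would lie below the other, both barriers taken in electronic energy at B3LYP-D3/TZVP in the gas phase (above the reactant as the data set optimised it on its own), came out 8.8 kcal/mol too small.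

B: Give me the plain comparison of the barriers.

A: Channel 1 has the lower barrier of the two channels told here, and the barrier in electronic energy at B3LYP-D3/TZVP in the gas phase (above the reactant as the data set optimised it on its own) of channel 2 lies 20.8 kcal/mol above that of channel 1.

B: What about the two sides of each reaction?

A: Set side by side, the reaction energy in electronic energy at B3LYP-D3/TZVP in the gas phase (between the molecules of the two sides, each as the data set optimised it on its own) on channel 1, 14.6 kcal/mol, is lower than that on channel 2, 19.9 kcal/mol.

B: What do the two saddle points look like?

A: The bond orders are of Wiberg's kind, in the IAO basis, at B3LYP-D3(BJ)/def2-SVP on the data set's geometries. At each saddle point the reacting atoms form a ring of four atoms.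

B: How far has each bond come on channel 1?

A: C4-C3 stands at 53% of its change in bond order at the transition state of channel 1, C9-O1 stands at 29% of its change in bond order, and C4-O1 stands at 63% of its change in bond order. On average the three forming and breaking bonds stand at 48% of their change in bond order.

B: Which bonds stand apart there?

A: At the transition state of channel 1, C4-C3 is further along than C9-O1, and at the transition state of channel 1, C4-O1 is further along than C9-O1.

B: And channel 2?

A: C4-C9 stands at 56% of its change in bond order at the transition state of channel 2, C8-C9 stands at 37% of its change in bond order, and C4-O1 stands at 61% of its change in bond order. On average the three forming and breaking bonds stand at 51% of their change in bond order. Of the two carbon-carbon bonds, at the transition state of channel 2, C8-C9 is less advanced than C4-C9.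

B: What of the bond the channels share?

A: The share of its change in bond order that C4-O1 has made at the transition state of channel 1, 63%, and that at the transition state of channel 2, 61%, are about the same.

B: How even is the change across the bonds on each channel?

A: The transition state is central in both channels, and the synchronicity at the transition state of channel 1, 0.80, is smaller than that at the transition state of channel 2, 0.86.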